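`FC(F)[C@@H:6]1[CH:2]=[CH:8][CH2:10][CH:9]=[CH:1]1`

Which bonds change when this ring gives up two hydrogens, and how high is the barrier for it?

One bond has to be made, H6-H10, and two have to be broken, H6-C6 and C10-H10, in `FC(F)[C@@H:6]1[CH:2]=[CH:8][CH2:10][CH:9]=[CH:1]1>>FC(F)[c:6]1[cH:2][cH:8][cH:10][cH:9][cH:1]1.[H][H]`. As drawn, from left to right, this step is a loss of dihydrogen from a cyclohexa-1,4-diene to an arene. Take the reactant first. It is a ring of six carbons with two double bonds, C2-C8 and C9-C1. The two saturated ring carbons, C6 and C10, stand opposite each other, and each is joined to one carbon of each double bond. C6 carries H6 and a difluoromethyl group. C10 carries H10 and a second hydrogen. The main product is difluoromethylbenzene: the ring is now a benzene ring, C6 bears the difluoromethyl group alone, and C10 bears one hydrogen. H6 and H10 leave as the second product, dihydrogen.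

On geometries from B3LYP-D3(BJ)/def2-SVP throughout: electronic energies in the gas phase, with barriers from the reactant at its lowest located minimum. Between B3LYP-D3(BJ)/def2-SVP and B3LYP-D3(BJ)/def2-TZVP this step's barrier moves by +0.6 kcal/mol: from 47.9 kcal/mol to 48.5 kcal/mol. Among the 100 steps of its class computed alike the median move is +0.4 kcal/mol; between +0.2 kcal/mol and +0.6 kcal/mol lie eight of ten: this step lies at the upper edge of that span. Take the barrier at B3LYP-D3(BJ)/def2-SVP of a next step computed alike and add the median of its class; the barrier at B3LYP-D3(BJ)/def2-TZVP should lie within 0.2 kcal/mol of that: in the class itself that held for eight of ten or more of the steps. This step's own barriers, 47.9 kcal/mol at B3LYP-D3(BJ)/def2-SVP and 48.5 kcal/mol at B3LYP-D3(BJ)/def2-TZVP, differ by 0.6 kcal/mol; the sum with the median, 48.3 kcal/mol, is 0.2 kcal/mol off, within the allowance. The 100 steps counted include this step.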